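`c1ccc([CH:4]=[N+:9]=[N-:3])cc1.FC(F)(F)[C:8]#[N:7]`

The ring in which the bonds change has five atoms, C4, N9, N3, N7 and C8, and it comes from this step: `c1ccc([CH:4]=[N+:9]=[N-:3])cc1.FC(F)(F)[C:8]#[N:7]>>FC(F)(F)[C:8]1=[N:7][N:3]=[N:9][C@@H:4]1c1ccccc1`. The step drawn here, read from left to right, is a 1,3-dipolar cycloaddition of a diazo compound to a cyano group. On the left stand two small molecules. One is phenyldiazomethane, `[N-:3]=[N+:9]=[CH:4]c1ccccc1`, in which C4 carries a phenyl group and a hydrogen and is double-bonded to N9, and N9 is double-bonded to the end nitrogen N3, with a formal plus charge on N9 and a formal minus charge on N3. The other is trifluoroacetonitrile, `[N:7]#[C:8]C(F)(F)F`, in which C8 carries a trifluoromethyl group and is triple-bonded to N7. On the right stands a single molecule, `FC(F)(F)[C:8]1=[N:7][N:3]=[N:9][C@@H:4]1c1ccccc1`, a ring of three nitrogens in a row and two carbons, with no formal charge on any atom. Two bonds are new. C4-C8 forms between the diazo carbon and the cyano carbon, so the carbons that carry the phenyl and trifluoromethyl groups stand side by side. N3-N7 forms between the end nitrogen of the diazo group and the cyano nitrogen, and that closes the ring. C4-N9 drops to a single bond. C8-N7 drops from a triple to a double bond. C4 is a stereocentre in the product, drawn as one of its two mirror forms.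

Everything here is at B3LYP-D3(BJ)/def2-SVP in the gas phase, the geometries and harmonic frequencies too; in this class two molecules become one; for both reaction energies the reactant side's energy is taken off the product side's: a difference between the separate, relaxed molecules of the two sides; each species counts as an ideal gas at 1 atm, 298.15 K. The correction of this step is +15.5 kcal/mol: its reaction energy is -14.3 kcal/mol in electronic energy and 1.2 kcal/mol in free energy. +13.1 kcal/mol is the entropy term by itself: two freely moving molecules have become one, which trades translation and rotation for vibration; beside the entropy term stands +2.4 kcal/mol of zero-point energy and thermal enthalpy. Whatever the class, over 22,021 computed steps in which two molecules become one, the largest with 28 non-hydrogen atoms, the corrections centre on a median of +18.1 kcal/mol, with four in five between +16.1 kcal/mol and +19.7 kcal/mol; for a similar step of a class not counted here: add 18.1 kcal/mol to its electronic reaction energy; margin 2.0 kcal/mol. That count is mostly of cycloadditions, though, and a whole class of any kind can lie outside its margin, often at about 15 kcal/mol. Counting this class alone, 63 steps give a median correction of +17.2 kcal/mol, four in five between +15.9 kcal/mol and +17.8 kcal/mol; the step told here stands under that range. To estimate the reaction energy in free energy of a further step of this class, add 17.2 kcal/mol to its electronic reaction energy and allow 1.3 kcal/mol (how far that range reaches from its median); the margins told here describe the correction's spread, not the reaction energy's accuracy. This step by the coarser rule: 3.8 kcal/mol, against 1.2 kcal/mol from the calculation, a gap of 2.6 kcal/mol, outside that rule's margin of 2.0 kcal/mol. With the class known, -14.3 kcal/mol plus 17.2 kcal/mol comes to 2.9 kcal/mol, which leaves 1.7 kcal/mol to the computed 1.2 kcal/mol, outside the class's margin of 1.3 kcal/mol; of the two the class's rule lands nearer. With the geometries unchanged, a better level, ωB97M-V/def2-TZVP, gives this step an electronic reaction energy of -19.4 kcal/mol. In free energy that makes -3.9 kcal/mol, so the sign there depends on the level.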